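`CO[B:3](OC)[C@H:2]1[CH:7]=[CH:6][CH:4]=[C:5]1C1OCCO1>>CO[B:3](OC)[C@@H:7]1[CH:2]=[C:5](C2OCCO2)[CH:4]=[CH:6]1`

`CO[B:3](OC)[C@H:2]1[CH:7]=[CH:6][CH:4]=[C:5]1c1ccncc1>>CO[B:3](OC)[C@@H:7]1[CH:2]=[C:5](c2ccncc2)[CH:4]=[CH:6]1`

The pair shown is made of two reactions of a single class: from left to right as drawn, a [1,5]-sigmatropic shift of a boryl group around a cyclopentadiene ring each time.

The single change between the two structures is the group on C5: the 1,3-dioxolan-2-yl member carries a 1,3-dioxolan-2-yl group there, a saturated five-membered ring with two oxygen atoms, and the 4-pyridyl member carries a 4-pyridyl group, a six-membered ring with one nitrogen atom. Each group is joined to C5 through a carbon atom of its own ring. On the left-hand side of each member stands a cyclopentadiene whose five ring carbons are C2, C7, C6, C4 and C5, with the dimethoxyboryl group bonded to C2 through B3. On the right-hand side stands an isomer of that molecule, a cyclopentadiene with the dimethoxyboryl group on C7. In both members the new bond B3-C7 forms and B3-C2 breaks. C2-C5 and C6-C4 each rise to a double bond, while C7-C6 and C4-C5 each drop to a single bond. The changed group therefore stands on an atom at which two ring bonds change, C2-C5 and C4-C5. On the left-hand side, C5 is also next to C2, the carbon that holds B3. On the right-hand side, C2 lies between C5 and C7, the carbon that holds B3.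

One definition serves both members: right-hand side less left-hand side, taken between the reactant and the product, each at its lowest located minimum; the structures of reactants and products were optimised once, in the gas phase, and both media use them; only the medium changes; the reaction energies stay electronic and at B3LYP-D3(BJ)/def2-SVP; reaction energies are ranked with their signs, the more negative being the lower, and not ranked at 1.0 kcal/mol or less apart.

In the gas phase the reaction energy of the 1,3-dioxolan-2-yl member is 4.9 kcal/mol and that of the 4-pyridyl member 3.6 kcal/mol: a difference of 1.3 kcal/mol, and the 4-pyridyl member lies lower.

In a conductor-like polarizable continuum model of acetonitrile, 4.4 kcal/mol is computed as the reaction energy of the 1,3-dioxolan-2-yl member, 3.3 kcal/mol as that of the 4-pyridyl member; the two differ by 1.1 kcal/mol, with the 4-pyridyl member the lower.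

Subtracting the 1,3-dioxolan-2-yl member's reaction energy from the 4-pyridyl member's gives the energy of a formal exchange: the 4-pyridyl member's reaction forwards, the 1,3-dioxolan-2-yl member's backwards.

The shifts from the gas phase to the conductor-like model of acetonitrile are -0.5 kcal/mol (the 1,3-dioxolan-2-yl member) and -0.3 kcal/mol (the 4-pyridyl member); the difference between the two changes by 0.2 kcal/mol, from -1.3 kcal/mol to -1.1 kcal/mol.

From 50 reactions of this class 65 pairs were formed and counted: this change of medium shifts a reaction energy by 0.2 kcal/mol and the difference within a pair by 0.3 kcal/mol, median sizes; in eight pairs out of ten the difference changes by at most 0.9 kcal/mol; 47 pairs can be ranked in the gas phase, and in the conductor-like model of acetonitrile the ranking is unchanged in 46, reversed in none and lost, as too close, in 1; that count includes this pair.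

For a pair of the class that was not counted, carry the difference in the gas phase over unchanged; eight times out of ten the difference in the conductor-like model of acetonitrile lies within 0.9 kcal/mol of that; of the 47 ranked pairs the ranking survives in 46; single reaction energies are shifted no more than differences in this class: 0.2 kcal/mol against 0.3 kcal/mol in the median; the counts compare one setting with the other and give no verdict on the continuum model.

For this pair the rule is off by 0.2 kcal/mol, a miss within the 0.9 kcal/mol that covers eight pairs in ten; the 4-pyridyl member stays the lower member, in the gas phase and in the conductor-like model of acetonitrile.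

How often such an estimate holds was counted on some computed cases of the class; for further cases it may hold less often.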